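`COC(=O)[C@:1]12[C@@](C)(C(F)(F)F)C[C@H:4]([CH:8]=[CH:6]1)[O:9][C:7]2=O`

C1-C7 and C4-O9 are the two bonds that have to break in `COC(=O)[C@:1]12[C@@](C)(C(F)(F)F)C[C@H:4]([CH:8]=[CH:6]1)[O:9][C:7]2=O>>COC(=O)[C:1]1=[CH:6][CH:8]=[CH:4]C[C@]1(C)C(F)(F)F.O=[C:7]=[O:9]`, and no new connection between atoms is drawn. The step drawn here, read from left to right, is a retro-Diels-Alder loss of carbon dioxide from the bicyclic adduct of a 2-pyrone and an alkene. Start with the reactant, `COC(=O)[C@@:1]12[CH:6]=[CH:8][C@@H:4](C[C@]1(C)C(F)(F)F)[O:9][C:7]2=O`. Note to self: it is a cage with two bridgehead atoms, C1 and C4, joined by three bridges of two atoms each. One bridge is the alkene, with C6 on C1, C8 on C4, and a double bond between C6 and C8. One is the lactone, with C7 on C1, carrying its carbonyl oxygen, and O9 on C4, and a single bond between O9 and C7. The third bridge is all carbon: a quaternary carbon on C1 bearing a methyl group and a trifluoromethyl group, then a methylene on C4. C1 has no hydrogen; its fourth substituent is the methyl ester group. C4 has one hydrogen. Every ring in the cage has six atoms. Loss of the lactone bridge gives two species. One is carbon dioxide, `O=[C:7]=[O:9]`, where O9-C7 rises to a double bond and C7 now bears only its two oxygens. The other is `COC(=O)[C:1]1=[CH:6][CH:8]=[CH:4]C[C@]1(C)C(F)(F)F`, a six-membered carbocycle. In it, C1-C6 rises to a double bond, C8-C4 rises to a double bond, and C6-C8 drops to a single bond. Barriers from the reactant at its lowest located minimum, in electronic energy, in the gas phase, on geometries optimised at B3LYP-D3(BJ)/def2-SVP. 30.8 kcal/mol at B3LYP-D3(BJ)/def2-SVP, 37.3 kcal/mol at ωB97M-V/def2-TZVP: this step's barrier moves by +6.5 kcal/mol between the two. Over 244 steps of the class, computed alike, that change has a median of +6.9 kcal/mol; its middle eight tenths run from +6.3 kcal/mol to +7.3 kcal/mol: this step lies inside that span. What carries over to a next step computed alike is the barrier at B3LYP-D3(BJ)/def2-SVP plus the class's median, with an allowance of 0.6 kcal/mol, as an estimate of the barrier at ωB97M-V/def2-TZVP: of the steps counted, eight of ten or more bear that out. This step's own barriers, 30.8 kcal/mol at B3LYP-D3(BJ)/def2-SVP and 37.3 kcal/mol at ωB97M-V/def2-TZVP, differ by 6.5 kcal/mol; the class's median added gives a sum of 37.7 kcal/mol, 0.4 kcal/mol away: within the allowance. This step is itself among the 244 steps counted.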